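Which barrier does each of the four paths open to the diene `C=CC(=C)F` and the aldehyde `N#Cc1cccc(C=O)c1` have, and what goes with that barrier?

All four paths start from the same two molecules, labelled here as `F[C:9]([CH:2]=[CH2:6])=[CH2:3]` and `N#Cc1cccc([CH:7]=[O:5])c1`. In the diene, C9 carries the fluorine and is bonded to the methylene end C3 and to C2, and C2 is bonded to the second methylene end C6. In the aldehyde, C7 and O5 make up the carbonyl group, and C7 also holds the ring that carries the cyano group.

Each path joins both methylene ends to the carbonyl group, and two bonds form on each. The fork lies in which end goes to which atom. On the two meta paths, C3-C7 and C6-O5 form, as in `F[C:9]([CH:2]=[CH2:6])=[CH2:3].N#Cc1cccc([CH:7]=[O:5])c1>>N#Cc1cccc([C@@H:7]2[CH2:3][C:9](F)=[CH:2][CH2:6][O:5]2)c1`. On the two para paths, C6-C7 and C3-O5 form, as in `F[C:9]([CH:2]=[CH2:6])=[CH2:3].N#Cc1cccc([CH:7]=[O:5])c1>>N#Cc1cccc([C@H:7]2[CH2:6][CH:2]=[C:9](F)[CH2:3][O:5]2)c1`. Every product has a ring of six atoms, five carbons and O5, and C9 and C2 are joined by the double bond of that ring. In the meta product C3 lies between C9 and C7; in the para product C3 lies between C9 and O5. Within each pair the same bonds form, and the paths go by the names exo and endo.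

Three things are open. How long are the forming bonds at each transition state, where the reacting atoms form a ring of six atoms? What barrier does each path have from the common zero? Which quantities go along with that barrier?

Taking the meta bonds, the saddle point of one path shows C3-C7 at 2.10 Å and C6-O5 at 1.97 Å at the transition state of the exo meta path. On the para bonds, one saddle point shows C6-C7 at 2.07 Å and C3-O5 at 1.96 Å at the transition state of the endo para path. The other para saddle point shows C6-C7 at 2.11 Å and C3-O5 at 1.95 Å at the transition state of the exo para path. Back on the meta bonds, the remaining saddle point shows C3-C7 at 2.06 Å and C6-O5 at 1.98 Å at the transition state of the endo meta path.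

Now the energies. What follows is electronic energy at ωB97M-V/def2-TZVP on geometries from B3LYP-D3(BJ)/def2-SVP in the gas phase, with each barrier counted from the separated molecules, wherever nothing else is named. The four paths line up in rising order of the barrier in electronic energy above the separated molecules at ωB97M-V/def2-TZVP//B3LYP-D3(BJ)/def2-SVP in the gas phase: the endo meta path, 22.8 kcal/mol; the exo meta path, 25.1 kcal/mol; the endo para path, 28.0 kcal/mol; the exo para path, 29.7 kcal/mol. For the two meta paths, the barrier in electronic energy above the separated molecules at ωB97M-V/def2-TZVP//B3LYP-D3(BJ)/def2-SVP in the gas phase of the exo meta path lies 2.3 kcal/mol above that of the endo meta path. Within that pair, the endo meta path is favoured over the exo meta path, of the paths computed. With the name endo kept and the bonds exchanged, the barrier in electronic energy above the separated molecules at ωB97M-V/def2-TZVP//B3LYP-D3(BJ)/def2-SVP in the gas phase of the endo para path lies 5.2 kcal/mol above that of the endo meta path. The series as a whole has a range of 6.9 kcal/mol between the lowest and the highest value of the barrier in electronic energy above the separated molecules at ωB97M-V/def2-TZVP//B3LYP-D3(BJ)/def2-SVP in the gas phase in the series.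

The bond orders are of Wiberg's kind, in the IAO basis and the charges are IAO charges, at B3LYP-D3(BJ)/def2-SVP. How far along is each transition state? The transition state is central in all four paths. Of the two new bonds on one of the para paths, C6-C7 and C3-O5 are about equally far along at the transition state of the exo para path.

What charges do the methylene ends carry at the saddle points? Where C3 bonds to C7, one meta path has a charge of -0.34 e on C3 at the transition state of the exo meta path and a charge of -0.11 e on C6. Where C6 bonds to C7, one para path has a charge of -0.28 e on C6 at the transition state of the endo para path and a charge of -0.16 e on C3. The second para path has a charge of -0.28 e on C6 at the transition state of the exo para path and a charge of -0.16 e on C3. The second meta path has a charge of -0.33 e on C3 at the transition state of the endo meta path and a charge of -0.12 e on C6.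

Now the reaction energies. Set side by side, the paths come in rising order of the reaction energy in electronic energy between the separate, relaxed molecules of the two sides at ωB97M-V/def2-TZVP//B3LYP-D3(BJ)/def2-SVP in the gas phase: the endo meta path, -25.1 kcal/mol, and the exo meta path, -25.1 kcal/mol, about the same; the endo para path, -24.0 kcal/mol, and the exo para path, -24.0 kcal/mol, about the same. Does the reaction energy go along with the barrier here? Among the four paths, in every pair that differs in both, the lower barrier in electronic energy above the separated molecules at ωB97M-V/def2-TZVP//B3LYP-D3(BJ)/def2-SVP in the gas phase goes with the lower reaction energy between the separate, relaxed molecules of the two sides; in two further pairs the barrier differs though the reaction energy does not.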